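In `C[CH:3]=[O:2].C[C@@H:1](N)O>>C[C@H:3]([OH:2])[C@:1](C)(N)O`, the left side holds two small molecules, each with a methyl group next to its reacting carbon. This step is classed by the bonds that change in it: a carbon-carbon bond forms, a hydrogen-oxygen bond forms, a carbon-hydrogen bond breaks and a carbon-oxygen double bond becomes a single bond; the other members are steps that start from two molecules, taken from a public data set and computed anew, that share this pattern. Of a structure only the changing bonds, and which of them have an atom in common, decide on membership; 10 non-hydrogen atoms is the largest member's size.

One molecule, `C[CH:3]=[O:2]`, is acetaldehyde: C3 carries a methyl group and one hydrogen and is doubly bonded to O2, the aldehyde oxygen, which bears nothing further. The other, `C[C@@H:1](N)O`, is an amino alcohol: C1 carries a methyl group, an amino group, a hydroxyl group and H1, four different groups on one carbon. C1 and C3 are the two carbons that the step joins, and C1-C3 forms between them. H1 is bonded to C1 on the left side of the drawing and to O2 on the right: C1-H1 breaks and H1-O2 forms. C3-O2 drops to a single bond. All of these changes belong to one step, and at the saddle point C1, C3, O2 and H1 form a ring of four atoms. The product, `C[C@H:3]([OH:2])[C@:1](C)(N)O`, has a new four-carbon chain: C3 now bears a hydroxyl group made of O2 and the former H1 and is a new stereocentre, and C1 now bears C3 in place of H1.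

B3LYP-D3(BJ)/def2-SVP, gas phase, for energies, geometries and harmonic frequencies alike; in this class two molecules meet at the saddle point, and both barriers count from the separated molecules. To the electronic barrier is added the change in zero-point energy, the energy that a molecule's vibrations keep even at absolute zero. This step's barrier goes from 72.9 kcal/mol in electronic energy to 71.5 kcal/mol with zero-point energy: by -1.4 kcal/mol. -2.0 kcal/mol is the median correction over 86 of the class's steps, and -2.9 kcal/mol to -1.0 kcal/mol holds four in five of them; the step told here lies inside that range. To estimate a further step of this class, take 2.0 kcal/mol off its electronic barrier and expect to be within 1.0 kcal/mol, as for at least four in five counted steps. For this step the median correction gives 70.9 kcal/mol, the computed barrier 71.5 kcal/mol: a gap of 0.6 kcal/mol, inside the margin.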